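`O=C1N[CH2:7][CH2:9][NH:4]1`

I start with the bonds. C7-H9 forms. C9-H9 breaks. C7-C9 breaks. That is the whole list I can read from the drawing, apart from what happens between C9 and N4, where the product is drawn with a double bond.

The reactant is `O=C1N[CH2:7][CH2:9][NH:4]1`, a five-membered ring holding a carbonyl carbon, two nitrogen atoms and two methylene carbons, C7 and C9. H9 sits on C9. The product is `O=C(N[CH3:7])[NH+:4]=[CH-:9]`, an open chain. C7 has left C9 and has taken H9 with it, so C7 ends as a methyl group on its nitrogen. C9 keeps one hydrogen and its link to N4. It is drawn with a negative formal charge, and N4 with a positive one. The whole step is `O=C1N[CH2:7][CH2:9][NH:4]1>>O=C(N[CH3:7])[NH+:4]=[CH-:9]`.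

Now the saddle point. Three atoms do the work: C7, C9 and H9. At the saddle point they form a ring of three atoms. The hydrogen crosses from one carbon to its neighbour in the same step in which the two carbons part.

I need a convention before I ask for any energy. Here barriers are counted from the minimum at the reactant end of the path; unless something else is named they are given in electronic energy, in the gas phase, at B3LYP-D3(BJ)/def2-SVP. The saddle point and the minima on both sides were optimised there, and every other level is a single point on those geometries.

How high is the climb at the geometry's own level? The calculation gives a barrier of 87.2 kcal/mol in electronic energy above the minimum at the reactant end of the path at B3LYP-D3(BJ)/def2-SVP in the gas phase. And where does the open chain lie? The calculation gives a reaction energy of 62.5 kcal/mol in electronic energy between the minima at the two ends of the path at B3LYP-D3(BJ)/def2-SVP in the gas phase.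

What does the dispersion term do to this number? I take the same functional with the term removed. That gives a barrier of 87.6 kcal/mol in electronic energy above the minimum at the reactant end of the path at B3LYP/def2-SVP//B3LYP-D3(BJ)/def2-SVP in the gas phase. As for the term itself, at B3LYP-D3(BJ)/def2-SVP, in electronic energy, the D3(BJ) dispersion term moves the barrier, counted from the minimum at the reactant end of the path, by 0.4 kcal/mol, which counts as about the same. For the chain I find a reaction energy of 62.5 kcal/mol in electronic energy between the minima at the two ends of the path at B3LYP/def2-SVP//B3LYP-D3(BJ)/def2-SVP in the gas phase.

Next functional, next basis set. How much does the number move? The calculation gives a barrier of 90.5 kcal/mol in electronic energy above the minimum at the reactant end of the path at M06-2X/def2-TZVP//B3LYP-D3(BJ)/def2-SVP in the gas phase. Against the home level, going from B3LYP-D3(BJ)/def2-SVP to M06-2X/def2-TZVP//B3LYP-D3(BJ)/def2-SVP, in electronic energy in the gas phase, raises the barrier, counted from the minimum at the reactant end of the path, by 3.3 kcal/mol. For the chain it gives a reaction energy of 62.7 kcal/mol in electronic energy between the minima at the two ends of the path at M06-2X/def2-TZVP//B3LYP-D3(BJ)/def2-SVP in the gas phase.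

One functional is left, with that same basis set. The calculation gives a barrier of 90.1 kcal/mol in electronic energy above the minimum at the reactant end of the path at ωB97M-V/def2-TZVP//B3LYP-D3(BJ)/def2-SVP in the gas phase. For the chain it gives a reaction energy of 62.7 kcal/mol in electronic energy between the minima at the two ends of the path at ωB97M-V/def2-TZVP//B3LYP-D3(BJ)/def2-SVP in the gas phase. Against the home level, going from B3LYP-D3(BJ)/def2-SVP to ωB97M-V/def2-TZVP//B3LYP-D3(BJ)/def2-SVP, in electronic energy in the gas phase, raises the barrier, counted from the minimum at the reactant end of the path, by 2.8 kcal/mol.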